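Start with the groups on the reacting atoms, as drawn in `CC(C)/[CH:9]=[S+:1]/[O-:7].CS(=O)(=O)[C:3](C)=[CH2:4]>>CC(C)[C@@H:9]1[S:1][O:7][CH2:4][C@:3]1(C)S(C)(=O)=O`. C9 carries an isopropyl group and one hydrogen and is double-bonded to S1, the positive centre, which also holds O7 with its negative charge. C3 carries a methyl group and the methanesulfonyl group, and C4 is a methylene end. As drawn, from left to right, this step is a 1,3-dipolar cycloaddition of a sulfine (a thiocarbonyl oxide) to an alkene. Two new bonds, C9-C3 and O7-C4, close a ring of five atoms: C9, S1, O7, C4 and C3. C9-S1 and C3-C4 each drop to a single bond.

What could be said from this alone? The forecaster reasoned that C9 would be the nucleophilic end of the sulfine and that the sulfonyl group would drain electrons from the alkene. That match should help the addition. The forecaster reasoned that joining C9 to C3 would run against the polarization imposed by the sulfonyl group. A fully substituted carbon at C3 should also raise the barrier. The forecaster concluded that the barrier would lie above that of a well-matched sulfine addition. For the reaction energy, the forecaster reasoned that two pi bonds would be traded for two sigma bonds. The forecaster judged the trade favourable, with a weak carbon-sulfur pi bond given up. The weak sulfur-oxygen single bond in the ring should cost something. The forecaster expected the step to be clearly downhill but not dramatically exothermic.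

Before any barrier can be named, the terms need fixing: energies are given in electronic energy at ωB97M-V/def2-TZVP//B3LYP-D3(BJ)/def2-SVP in the gas phase, unless something else is named, and a barrier is counted from the separated molecules. How high is the saddle point on that scale? The calculation finds a barrier in electronic energy above the separated molecules at ωB97M-V/def2-TZVP//B3LYP-D3(BJ)/def2-SVP in the gas phase that comes to 16.4 kcal/mol. The blind forecast of 22.0 kcal/mol for the barrier in electronic energy above the separated molecules at ωB97M-V/def2-TZVP//B3LYP-D3(BJ)/def2-SVP in the gas phase was 5.6 kcal/mol too high.

Is that one figure the barrier, though? Next in line comes a barrier in electronic energy with zero-point energy above the separated molecules at ωB97M-V/def2-TZVP//B3LYP-D3(BJ)/def2-SVP in the gas phase that comes to 18.0 kcal/mol. The enthalpy of activation is the heat content of the saddle point minus that of the separated molecules, with zero-point and thermal motion counted in. For this step the calculation has a barrier in enthalpy above the separated molecules at ωB97M-V/def2-TZVP//B3LYP-D3(BJ)/def2-SVP in the gas phase that comes to 17.4 kcal/mol. Going from electronic energy to enthalpy at B3LYP-D3(BJ)/def2-SVP in the gas phase moves the barrier, counted from the separated molecules, by 0.9 kcal/mol, which counts as about the same.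

What of free energy? Here the step shows a barrier in free energy (harmonic, 1 atm) above the separated molecules at ωB97M-V/def2-TZVP//B3LYP-D3(BJ)/def2-SVP in the gas phase that comes to 32.1 kcal/mol. Going from electronic energy to free energy (harmonic, 1 atm) at B3LYP-D3(BJ)/def2-SVP in the gas phase raises the barrier, counted from the separated molecules, by 15.7 kcal/mol. Does the treatment of the low modes change that figure? With them handled differently, the saddle point stands at a barrier in free energy (low modes after Grimme, 1 atm) above the separated molecules at ωB97M-V/def2-TZVP//B3LYP-D3(BJ)/def2-SVP in the gas phase that comes to 32.5 kcal/mol. One question remains, the standard state. It brings a barrier in free energy (harmonic, 1 M) above the separated molecules at ωB97M-V/def2-TZVP//B3LYP-D3(BJ)/def2-SVP in the gas phase that comes to 30.2 kcal/mol, and beside it a barrier in free energy (low modes after Grimme, 1 M) above the separated molecules at ωB97M-V/def2-TZVP//B3LYP-D3(BJ)/def2-SVP in the gas phase that comes to 30.6 kcal/mol.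

Where does the step lead? The product side shows a reaction energy in electronic energy between the separate, relaxed molecules of the two sides at ωB97M-V/def2-TZVP//B3LYP-D3(BJ)/def2-SVP in the gas phase that comes to -31.2 kcal/mol. The blind forecast of -25.0 kcal/mol for the reaction energy in electronic energy between the separate, relaxed molecules of the two sides at ωB97M-V/def2-TZVP//B3LYP-D3(BJ)/def2-SVP in the gas phase was 6.2 kcal/mol too high. The path itself has a reaction energy in electronic energy between the minima at the two ends of the path at ωB97M-V/def2-TZVP//B3LYP-D3(BJ)/def2-SVP in the gas phase that comes to -20.6 kcal/mol. The geometry level yields a reaction energy in electronic energy between the minima at the two ends of the path at B3LYP-D3(BJ)/def2-SVP in the gas phase that comes to -26.2 kcal/mol.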